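What has to happen to the bonds when this diene meets this thiocarbonyl compound, and how far apart do two kinds of calculation put its barrier?

In `C1CC12[CH:7]=[CH:8][CH:2]=[CH:5]2.C[C:1](c1ccco1)=[S:6]>>C[C@@:1]1(c2ccco2)[C@@H:7]2C3(CC3)[C@@H:5]([CH:2]=[CH:8]2)[S:6]1`, the bonds to make are C7-C1 and C5-S6, and none is cut outright.

As drawn, from left to right, this step is a hetero-Diels-Alder reaction of a diene with a thiocarbonyl compound.

The diene is a cyclopentadiene ring. C7 is double-bonded to C8, C2 is double-bonded to C5, a single bond joins C8 to C2, and the fifth ring atom, bonded to both C7 and C5, is a spiro carbon that also belongs to a cyclopropane ring. Each end of the diene, C7 and C5, bears one hydrogen and stands next to that spiro carbon. In the partner, C1 carries a methyl group and a furan ring, joined through the ring carbon next to the furan oxygen, and S6 is bonded to C1 alone. In the same step, C7-C8, C2-C5 and C1-S6 each drop to a single bond, and C8-C2 rises to a double bond. The product is bridged: C1 and S6 span C7 and C5 as a new two-atom bridge. C1 now bears the methyl group, the furan ring, C7 and S6, and S6 is bonded to C1 and C5.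

On geometries from B3LYP-D3(BJ)/def2-SVP throughout: electronic energies in the gas phase, with barriers from the separated molecules.

+4.3 kcal/mol: by so much this step's barrier moves from B3LYP-D3(BJ)/def2-SVP, 6.3 kcal/mol, to ωB97M-V/def2-TZVP, 10.6 kcal/mol.

Among the 148 steps of its class computed alike the median move is +6.1 kcal/mol; between +3.9 kcal/mol and +7.2 kcal/mol lie eight of ten: this step lies inside that span.

For a next step computed alike expect the barrier at ωB97M-V/def2-TZVP within 2.2 kcal/mol of its barrier at B3LYP-D3(BJ)/def2-SVP plus the class's median: the sum lay that near in eight of ten or more of the steps counted.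

The bare distance between this step's two barriers is 4.3 kcal/mol; the class's median added gives a sum of 12.4 kcal/mol, 1.8 kcal/mol away: within the allowance.

This step belongs to the 148 steps counted.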